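`S(=O)(CCCF)(Nc1c(F)[c:3]([NH:2][C:7]([c:9]2[c:6]3c(c(N)nc[n:5]3)sc2)=[O:1])[c:4](cc1)Cl)=O`

The bond that turns here is C7-N2, and you asked what that turn costs. Look at the whole molecule: `S(=O)(CCCF)(Nc1c(F)[c:3]([NH:2][C:7]([c:9]2[c:6]3c(c(N)nc[n:5]3)sc2)=[O:1])[c:4](cc1)Cl)=O`. No bond forms or breaks: this is a turn around the carbon-nitrogen bond of an N-aryl amide. On the carbon side, C7 carries O1 and joins C9 of a thiophene ring, which is fused to a pyrimidine ring bearing an amino group; N5 of that pyrimidine is bonded to C6, the neighbour of C9. On the nitrogen side, N2 carries H2 and C3 of a benzene ring, with chlorine on C4, fluorine on the other carbon beside C3, and a fluoropropyl sulfonamide on the next carbon along. The neural network potential OrbMol v2 yielded energies and coordinates. The drawing leaves several things open. Which group faces O1 at each end? How far does the turning bond stretch on the way? Does N2 stay flat at the top? Does H2 keep its contact with N5? Do the rings stand still while the amide turns? How high is the top?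

The side of O1 is held by C3 in the first minimum and by H2 in the second minimum. The dihedral angle O1-C7-N2-H2 moves from about -170° in the first minimum to 128° in the transition state and to about 10° in the second minimum. At the transition state the torsion angle O1-C7-N2-C3 comes to -106°; it is about -5° in the first minimum and about -175° in the second minimum. At the saddle point both groups on N2 lean away from O1, one on each face of the carbonyl plane. In the first minimum C7-N2 is 1.36 Å, at the transition state 1.44 Å, in the second minimum 1.38 Å. C7-C9 is 1.49 Å at all three points. The angle sum at N2 goes from 358° in the first minimum to about 340° in the transition structure and to 360° in the second minimum. The contact H2···N5 is 2.0 Å in the first minimum, 2.2 Å at the saddle and 4.0 Å in the second minimum. The group joined through C9-C7 turns as well: the tilt about C9-C7, counted from flat, reads about 15° in the transition state, against about 5° in the first minimum and about 45° in the second minimum. A turn about N2-C3 comes with the motion: the departure from flat about N2-C3 reads about 25° in the transition state, against about 60° in the first minimum and about 60° in the second minimum.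

Barriers start from the first minimum, in gas-phase electronic energy. The path climbs to a saddle point 21.0 kcal/mol above the start. The path began from one initial conformer. The step ends 9.6 kcal/mol above its start. The potential was built to copy ωB97M-V/def2-TZVPD. The second minimum sits behind a return barrier of 11.4 kcal/mol. Only one of the two ways over the top was calculated.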